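`C/[C:4](=[CH:1]\N)[C@@H:9](C)[CH:3]=O`

Four carbons make up the ring of reacting atoms at the saddle point: C1, C4, C3 and C9. Every bond that changes in this step lies between two of them.

The starting material is `C/[C:4](=[CH:1]\N)[C@@H:9](C)[CH:3]=O`. In it C4 carries a methyl group and is double-bonded to C1, the carbon that bears the amino group. C4 is also joined to C9, and C9 holds a methyl group and the aldehyde carbon C3. The product is `C[C@:4]1([CH:3]=O)[C@H:1](N)[C@H:9]1C`, a cyclopropane built from C1, C4 and C9. To get there, C9-C1 forms and closes the small ring. The aldehyde group changes its seat: C9-C3 breaks and C4-C3 forms. The C4-C1 bond drops to a single bond. So the formyl group moves over by one carbon while the carbon it leaves takes hold of the far end of the old double bond.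

The saddle point and the minima on both sides of it were optimised at B3LYP-D3(BJ)/def2-SVP. How high is the climb for such a reshuffle of the carbon skeleton? And how far does the answer depend on the level that is asked? For the energies one convention is needed: what follows is electronic energy at B3LYP-D3(BJ)/def2-SVP in the gas phase wherever nothing else is named, with each barrier counted from the minimum at the reactant end of the path.

The shifts come before the barriers. For one of the two single-point levels, set against B3LYP-D3(BJ)/def2-SVP, M06-2X/def2-TZVP//B3LYP-D3(BJ)/def2-SVP moves the barrier, counted from the minimum at the reactant end of the path, by 0.1 kcal/mol, which counts as about the same, both in electronic energy in the gas phase. For the other level, set against B3LYP-D3(BJ)/def2-SVP, ωB97M-V/def2-TZVP//B3LYP-D3(BJ)/def2-SVP raises the barrier, counted from the minimum at the reactant end of the path, by 1.3 kcal/mol, both in electronic energy in the gas phase.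

Now the barriers themselves, in the same order of levels: keeping the structures of the saddle point and of the minima on both sides as B3LYP-D3(BJ)/def2-SVP gave them, the barrier in electronic energy above the minimum at the reactant end of the path in the gas phase is 62.3 kcal/mol at B3LYP-D3(BJ)/def2-SVP, 62.5 kcal/mol at M06-2X/def2-TZVP and 63.7 kcal/mol at ωB97M-V/def2-TZVP.

What does the cyclopropane cost against the open-chain aldehyde? At the level of the geometry the calculation finds a reaction energy of 6.4 kcal/mol in electronic energy between the minima at the two ends of the path at B3LYP-D3(BJ)/def2-SVP in the gas phase. The single points on the same structures yield a reaction energy of 3.8 kcal/mol in electronic energy between the minima at the two ends of the path at M06-2X/def2-TZVP//B3LYP-D3(BJ)/def2-SVP in the gas phase. The remaining level comes out with a reaction energy of 4.9 kcal/mol in electronic energy between the minima at the two ends of the path at ωB97M-V/def2-TZVP//B3LYP-D3(BJ)/def2-SVP in the gas phase.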